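`C[CH:5]1C[C:4]1(C)[CH3:9].N[CH:7]=[O:3]`

C5-C7 and H9-O3 have to form, C4-C5 and C9-H9 have to break, and you can read all four off the labels in `C[CH:5]1C[C:4]1(C)[CH3:9].N[CH:7]=[O:3]>>C[CH:5](C[C:4](C)=[CH2:9])[CH:7](N)[OH:3]`. The class of this step gathers steps that start from two molecules, drawn from a public data set and recomputed at one level, in each of which, as here, a carbon-carbon bond forms, a hydrogen-oxygen bond forms, a carbon-carbon bond breaks, a carbon-hydrogen bond breaks, a carbon-carbon single bond becomes a double bond and a carbon-oxygen double bond becomes a single bond. The class takes in which changing bonds share an atom and leaves out all else in a structure; in size the members go up to 10 non-hydrogen atoms.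

What are the two molecules? On the left you have a cyclopropane carrying three methyl groups, and beside it formamide. The three-membered ring is made of C4, C5 and one unlabelled methylene carbon. C4 bears two methyl groups, and one of them is C9, with H9 among its three hydrogens. C5 bears the third methyl group and one hydrogen. In formamide, C7 bears an amino group and one hydrogen and is doubly bonded to O3.

What happens at these atoms? In the ring, C4-C5 breaks, and the ring opens. At the methyl group on C4, C9-H9 breaks, and H9-O3 forms at the oxygen of formamide. C4-C9 rises to a double bond. C5-C7 forms between a former ring carbon and the carbonyl carbon, and C7-O3 drops to a single bond. And at the saddle point? There C4, C5, C7, O3, H9 and C9 form a ring of six atoms.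

What is new in the product? You now have an open chain with C9 as a methylene end on C4, and C7 bears a hydroxyl group, the amino group, one hydrogen and C5.

The two barriers told here count from the separated molecules; in this class two molecules meet at the saddle point; all at B3LYP-D3(BJ)/def2-SVP, geometries and harmonic frequencies too, as ideal gases at 298.15 K and 1 atm each. A free energy of activation holds more than the electronic barrier: the changes in zero-point energy and thermal enthalpy, and the entropy change times minus the temperature. This step's barrier is 61.4 kcal/mol in electronic energy and 71.3 kcal/mol in free energy: a correction of +9.9 kcal/mol. Two molecules become one unit at the saddle point, so free motion turns into vibration: the entropy term alone comes to +12.8 kcal/mol. Four in five of 48 counted steps of the class show a correction from +8.5 kcal/mol to +12.5 kcal/mol, median +10.3 kcal/mol; this step's correction lies inside that range. For a further step of the class: its electronic barrier plus 10.3 kcal/mol, margin 2.2 kcal/mol: enough in at least four of five counted steps. Checked on this step itself: 71.7 kcal/mol from the rule, 71.3 kcal/mol from the calculation, a distance of 0.4 kcal/mol, inside the margin. With the geometries unchanged, a better level, ωB97M-V/def2-TZVP, gives this step an electronic barrier of 70.5 kcal/mol.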